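Question: which bonds change in `C[N:2]([SiH3:9])[C:8](c1cccc(C(F)(F)F)c1)=[O:7]>>C/[N:2]=[C:8](\c1cccc(C(F)(F)F)c1)[O:7][SiH3:9]`, and how high is the barrier of this step?

Si9-O7 forms and Si9-N2 breaks, so the silyl group leaves N2 and ends on O7. The other two changes lie in the chain between those atoms: N2-C8 rises to a double bond and C8-O7 drops to a single bond. Four bonds change in all: one forms, one breaks and two change their order.

In the reactant, N2 carries three groups: a methyl group, the silyl group and the carbon C8. C8 is the carbonyl carbon of an amide, double-bonded to O7 and joined to a benzene ring. That six-membered ring bears a trifluoromethyl group in the meta position to C8. In the product, N2 carries the methyl group and its double bond to C8, while O7 carries the silyl group and its single bond to C8. C8 has the same three neighbours on both sides of the arrow: N2, O7 and the ring carbon.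

Read from the nitrogen, the atoms form the chain N2, C8, O7, and Si9 is attached to the nitrogen end of it in the reactant and to the oxygen end in the product. N2 and O7 are both bonded to C8, so the silyl group passes between two neighbours of one carbon, and nothing has to come from outside the molecule. The valences stay whole: counting a double bond as two, N2 has three bonds on each side of the arrow, O7 has two, C8 has four and Si9 has four. The reactant and the product are isomers, and neither drawn structure bears a formal charge. Si9 keeps its three hydrogens, and no bond within the methyl group, the ring or the trifluoromethyl group changes as drawn.

Each number in a solvent rests on single points at the gas-phase geometries, in electronic energy at B3LYP-D3(BJ)/def2-SVP, and is set against the gas phase; the barrier is counted from the minimum at the reactant end of the path; up to 0.5 kcal/mol counts as about the same.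

The calculation gives a barrier of 12.0 kcal/mol in the gas phase for this step.

The conductor-like model raises the barrier by 0.4 kcal/mol in acetonitrile and raises it by 0.2 kcal/mol in toluene: both count as about the same as in the gas phase.

The two ends of the step remain the structures drawn above, one with Si9 on N2 and one with Si9 on O7.

SMD lowers the barrier by 0.1 kcal/mol in acetonitrile and leaves it unchanged to the tenth of a kcal/mol in toluene: both count as about the same as in the gas phase.

For each solvent the two continuum models, the conductor-like one and SMD, give barriers within 0.5 kcal/mol of each other.

Charges are IAO charges.

The labelled atoms are the silicon Si9, the amide nitrogen N2, the carbonyl carbon C8 and the carbonyl oxygen O7 of the reactant as drawn; at them Si9-O7 forms, Si9-N2 breaks, N2-C8 rises to a double bond and C8-O7 drops to a single bond.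

The labelled atoms bear about as much charge, whatever its sign, at the transition state as at the reactant end of the path.

Take 100 steps computed alike whose labelled atoms bear about as much charge, signs aside, at the transition state: acetonitrile in the conductor-like model lowers the barrier in 46 of them, leaves it about the same in 36 and raises it in 18; this step is among the 36 with about the same barrier; in SMD acetonitrile leaves this step's barrier about the same.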